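How far apart do the two joining carbons stand at the transition state, and how high is the barrier there? The reaction as drawn is `c1cc(NC([CH:4]=[CH2:3])=O)cc2c1ncn2-c1nc(cnc1)NC(C)(C)C.C[CH:5]C>>c1c2c(n(-c3cncc(NC(C)(C)C)n3)cn2)cc(c1)NC(=O)[CH:4][CH2:3][CH:5](C)C`. As drawn, the step is an addition of a carbon radical to the methylene carbon of an alkene that bears a carbonyl group.

In the substrate, C3 is the terminal methylene carbon of the alkene. Its partner C4 carries the carbonyl group of an amide, and the amide nitrogen sits on the six-membered ring of a benzimidazole. The other ring nitrogen of that benzimidazole bears a pyrazine ring with a tert-butylamino group. C5 is the radical carbon of the isopropyl radical and carries two methyl groups and one hydrogen. Which bonds change? C3-C5 forms, and no bond breaks as drawn. C3-C4 becomes single. In the product, C4 carries the unpaired electron beside the carbonyl group, and C3 is a methylene group joined to C5.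

What separates the two joining carbons at the transition state? The transition state has C3-C5 measuring 2.32 Å at the saddle point. The new bond shows a C3-C5 distance of 1.55 Å at the product end of the path. How does the alkene bond compare across the three structures? It appears as C3-C4 measuring 1.32 Å at the path's reactant end, C3-C4 measuring 1.35 Å at the transition state and C3-C4 measuring 1.48 Å at the path's product end.

How high is the barrier? For the energies that come next, barriers count from the two partners' complex, in gas-phase electronic energy. The coordinates and energies rest on a neural network potential, OrbMol v2. The calculation shows a 3.1 kcal/mol barrier. And on the energy scale, where does the step finish? The two sides of the step are separated by a reaction energy that comes to -27.8 kcal/mol between the minima at either end. A single arrangement and conformer of the partners was followed, and a lower one is not ruled out. The potential was fitted to ωB97M-V with def2-TZVPD.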